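`COC(OC)[C:7](=[C:9]=[O:2])[C:10](C)=[O:1].[CH:5]#[CH:3]>>COC(OC)[c:7]1[c:9](=[O:2])[cH:3][cH:5][o:1][c:10]1C`

`C[C:10](=[O:1])[C:7](C(F)(F)F)=[C:9]=[O:2].[CH:5]#[CH:3]>>C[c:10]1[o:1][cH:5][cH:3][c:9](=[O:2])[c:7]1C(F)(F)F`

Each of the two reactions drawn here, read from left to right, is a [4+2] cycloaddition of an alpha-oxoketene with an alkyne to a 4H-pyran-4-one.

Common to both reactions are the alkyne partner, acetylene, with its carbons C3 and C5, and the reacting frame of the oxoketene: the ketene unit of C7, C9 and O2, with C7 also bonded to the acetyl carbon C10, which carries a methyl group and the carbonyl oxygen O1. The atoms O1, C10, C7 and C9 make up the four-atom chain that adds across the alkyne. Two bonds form, the same in both members: O1-C5 and C9-C3. No bond is lost outright. C7-C9 drops to a single bond, O1-C10 drops to a single bond, and C10-C7 rises to a double bond, while C5-C3 changes from triple to double as drawn. The one group that differs stands on C7: the dimethoxymethyl member carries there a carbon with two methoxy groups and one hydrogen, and the trifluoromethyl member carries a trifluoromethyl group. C7 forms no new bond itself; it lies next to C9, which gains a new bond, and next to C10. Each product is a six-membered ring containing one oxygen, with an exocyclic ketone oxygen, a methyl group and the varied group as substituents.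

The zero of both barriers is the separated molecules; the barriers are told in electronic energy, in the gas phase; no lower barrier is named where the two lie within 1.0 kcal/mol; each structure is the one optimised at B3LYP-D3(BJ)/def2-SVP, whatever the level of its energy.

At B3LYP-D3(BJ)/def2-SVP one finds a barrier of 17.5 kcal/mol for the dimethoxymethyl member and of 15.1 kcal/mol for the trifluoromethyl member; the trifluoromethyl member's is the lower by 2.4 kcal/mol.

The barriers at ωB97M-V/def2-TZVP are 24.9 kcal/mol for the dimethoxymethyl member and 22.4 kcal/mol for the trifluoromethyl member; the trifluoromethyl member's is the lower by 2.5 kcal/mol.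

From B3LYP-D3(BJ)/def2-SVP to ωB97M-V/def2-TZVP the dimethoxymethyl member's barrier moves by +7.4 kcal/mol and the trifluoromethyl member's by +7.3 kcal/mol; the trifluoromethyl member's barrier less the dimethoxymethyl member's makes a gap of -2.4 kcal/mol before the change and of -2.5 kcal/mol after, a move of 0.1 kcal/mol.

Over 299 counted pairs, made of 216 reactions of this class, a barrier's move has a median size of 7.6 kcal/mol, a gap's move one of 0.5 kcal/mol, and eight of ten gaps move by no more than 0.9 kcal/mol; of the 196 pairs whose gap is called at B3LYP-D3(BJ)/def2-SVP, the order is kept at ωB97M-V/def2-TZVP by 168, turned round by none and too close to call for 28; this pair is among those counted.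

Should a further pair of this class come up, what the gap is at B3LYP-D3(BJ)/def2-SVP serves as the estimate at ωB97M-V/def2-TZVP, and 0.9 kcal/mol is what eight of ten keep within; a single barrier is another matter: its median move, 7.6 kcal/mol, is at least twice the gap's, 0.5 kcal/mol; how true either level is lies outside these numbers.

Worked on this pair: a move of 0.1 kcal/mol, within the 0.9 kcal/mol that eight of ten keep; the order of the two holds, with the trifluoromethyl member the lower at B3LYP-D3(BJ)/def2-SVP as at ωB97M-V/def2-TZVP.

How often such an estimate holds was counted on some computed cases of the class; for further cases it may hold less often.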